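`O=c1o[cH:2][cH:8][cH:6][cH:3]1.COB(OC)[CH:5]=[CH2:1]>>COB(OC)[C@H:5]1[C@@H:3]2C(=O)O[C@@H:2]([CH:8]=[CH:6]2)[CH2:1]1`

`O=c1o[cH:2][cH:8][cH:6][cH:3]1.C1CC1[CH:5]=[CH2:1]>>O=C1O[C@@H:2]2[CH:8]=[CH:6][C@H:3]1[C@@H:5](C1CC1)[CH2:1]2`

As drawn, from left to right, either reaction is a Diels-Alder reaction of a 2-pyrone with an alkene.

Both reactions share one diene, `O=c1[cH:3][cH:6][cH:8][cH:2]o1`, a six-membered ring of five carbons and one oxygen, with a carbonyl carbon bonded to the ring oxygen. The ring oxygen also carries C2, and the carbonyl carbon also carries C3. The four carbons C2, C8, C6 and C3 make up the diene, with C2 and C3 as its ends. Each alkene partner has a methylene end, C1, and a substituted carbon, C5. In both reactions two new bonds form, C3-C5 and C2-C1. C5-C1 drops to a single bond, C3-C6 and C8-C2 each drop to a single bond, and C6-C8 rises to a double bond. No bond breaks as drawn. The one group that is changed stands on C5, an atom that gains a bond: the dimethoxyboryl member has a boron atom with two methoxy groups there, and the cyclopropyl member has a three-membered carbon ring. Each product is a bridged bicyclic lactone with C2 and C3 as bridgeheads. Three bridges link them: the ester unit, the C6-C8 double bond, and C5-C1. The changed group remains on C5, next to bridgehead C3.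

Both media use one set of geometries, optimised in the gas phase; no lower barrier is named where the two lie within 1.0 kcal/mol; for either member a barrier is the height above the separated molecules; every barrier below is an electronic energy at B3LYP-D3(BJ)/def2-SVP.

In the gas phase, the dimethoxyboryl member has a barrier of 10.0 kcal/mol and the cyclopropyl member one of 16.4 kcal/mol, a gap of 6.4 kcal/mol with the dimethoxyboryl member as the lower.

In a conductor-like polarizable continuum model of toluene the barrier is 10.3 kcal/mol for the dimethoxyboryl member and 16.5 kcal/mol for the cyclopropyl member; the gap is 6.2 kcal/mol, and the lower barrier is the dimethoxyboryl member's.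

From the gas phase to the conductor-like model of toluene the dimethoxyboryl member's barrier moves by +0.3 kcal/mol and the cyclopropyl member's by +0.1 kcal/mol; the gap, the cyclopropyl member's barrier less the dimethoxyboryl member's, goes from +6.4 kcal/mol to +6.2 kcal/mol: a move of 0.2 kcal/mol.

Across 178 counted pairs of 125 reactions in this class, a single barrier moves by a median of 0.3 kcal/mol, the gap of a pair by a median of 0.3 kcal/mol, signs left aside; eight of ten gaps stay within 0.6 kcal/mol; where the gap is called in the gas phase, in 128 pairs, the order holds in the conductor-like model of toluene in 120, turns in none and is too close to call in 8; the count takes in this pair too.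

If a further pair of this class is in question, the gap in the gas phase carries over to the conductor-like model of toluene as it is, within 0.6 kcal/mol in eight cases of ten; the barriers themselves move no further in this class: 0.3 kcal/mol in the median against 0.3 kcal/mol; what is counted is what the change of medium does to a pair's gap, not the error of the continuum model.

The gap of this pair moves by 0.2 kcal/mol, which lies within the 0.6 kcal/mol that covers eight cases of ten; the pair's order holds: the dimethoxyboryl member has the lower barrier in the gas phase and in the conductor-like model of toluene.

How often such an estimate holds was counted on some computed cases of the class; for further cases it may hold less often.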